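A: Here is the step as drawn: `c1(ccc(C)cc1)C(=O)N(C[CH:3]=[CH2:5])c1cc(C(=O)O)cc([c:4]1)-c1sc(cc1)C(C)=O>>c1(C)ccc(C(=O)N2C[C@H:3]([c:4]3c2cc(cc3-c2sc(C(C)=O)cc2)C(O)=O)[CH2:5])cc1`. C4 is the radical carbon of the arene. One neighbour of C4 carries the thiophene ring with its acetyl group, and the other carries the nitrogen. That nitrogen bears the methylbenzoyl group and the allyl group, whose internal carbon is C3 and whose terminal carbon is C5.

B: Which bonds change?

A: C3-C4 forms and C5-C3 turns into a single bond. C5 carries the radical in the product. Read left to right, the step is a five-membered ring closure by an aryl radical on an allyl group.

B: What would one expect from the structures alone?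

A: The forecaster reasoned that an aryl radical would be very reactive. The forecaster expected a strongly exothermic step, because a pi bond would be traded for a strong bond to an arene carbon. It expected an early transition state and a low barrier from that.

B: And the tether?

A: The forecaster thought that bending the allyl group toward C4 would cost a little. It reasoned that freezing the rotations of the tether would add a further cost in free energy. With an early transition state, C3-C4 should stay long.

B: How long is the forming bond?

A: The optimised structure has C3-C4 at 2.34 Å in the transition structure. The guess of 2.30 Å for C3-C4 turned out 0.04 Å too short.

B: And the alkene bond?

A: The computation gives C5-C3 measuring 1.33 Å at the path's reactant end, C5-C3 at 1.34 Å in the transition structure and C5-C3 at 1.48 Å at the end of the path.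

B: What is the barrier?

A: Energies are gas-phase free energy (1 atm, 298 K, low modes after Grimme), counted from the path's first minimum. The origin of both energies and geometries is a neural network potential, OrbMol v2. The climb comes out as a barrier of 1.6 kcal/mol. The blind guess of 7.5 kcal/mol for the barrier came out 5.9 kcal/mol too high. The path started from a single starting conformer.

B: And the energy of the whole step?

A: The calculation shows a reaction energy that comes to -35.7 kcal/mol between the path's two minima. The potential imitates ωB97M-V/def2-TZVPD.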